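`O/[N:3]=[CH:2]/[C:8](=[O:9])[OH:5]>>O[N:3]([OH:5])[CH:2]=[C:8]=[O:9]`

Which atom's charge changes most on the way to the transition state: that of the carbon between the oxime nitrogen and the acid group, or that of the carbonyl oxygen?

The starting molecule `O/[N:3]=[CH:2]/[C:8](=[O:9])[OH:5]` is an oxime whose carbon bears a carboxylic acid group; the product `O[N:3]([OH:5])[CH:2]=[C:8]=[O:9]` is a ketene whose end carbon bears a nitrogen with two hydroxyl groups. The hydroxyl group of the acid changes place: C8-O5 breaks and O5-N3 forms.

Atom by atom, the IAO charge, at B3LYP-D3(BJ)/def2-SVP, in e at the reactant end of the path, then at the transition state, then at the product end: N3 -0.05, 0.07, 0.08; C2 -0.06, -0.26, -0.25; C8 0.51, 0.44, 0.42; O5 -0.45, -0.49, -0.45; O9 -0.45, -0.32, -0.26.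

C2 is the carbon with one hydrogen, sitting between the oxime nitrogen and the acid carbon, and among the labelled atoms C2 has become more negative by 0.20 e on the way to the transition state, more than any other. N3 is the oxime nitrogen with its own hydroxyl group, O9 is the carbonyl oxygen of the acid, and among the labelled atoms N3 and O9 have become more positive on the way to the transition state, by 0.12 e and 0.13 e, more than any other.

Once more in the order reactant end of the path, transition state, product end, the bonds that change have these Wiberg orders (IAO basis, at B3LYP-D3(BJ)/def2-SVP): O5-N3 0.01, 0.59, 0.97; C8-O5 1.10, 0.40, 0.02; C2-N3 1.82, 1.15, 1.02; C8-C2 1.00, 1.47, 1.66; C8-O9 1.75, 1.95, 2.07.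

The synchronicity at the transition state is 0.97: it is counted only over the bonds that form or break (O5-N3 and C8-O5), not over those that only change their order, and 1 would mean that all of them have gone through the same share of their change in bond order.

The travelling hydroxyl oxygen O5 closes a ring of four atoms with C8, C2 and N3 at the saddle point, while O9 stands outside that ring. The transition state has a single imaginary frequency of 516i cm-1; of the stretching of the two forming and breaking bonds in that mode C8-O5 makes up the largest share, 54%.

Reactant end of the path, transition state, product end: in that order, the sum of the Wiberg orders of the changing bonds that end at one atom: C2 (C2-N3 and C8-C2): 2.82, 2.62, 2.68, the transition state's neither the lowest nor the highest of the three by as much as 0.10; N3 (O5-N3 and C2-N3): 1.83, 1.74, 1.99, the transition state's neither the lowest nor the highest of the three by as much as 0.10.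

For moving the hydroxyl group from the acid carbon to the oxime nitrogen the calculation gives a barrier in electronic energy above the minimum at the reactant end of the path at ωB97M-V/def2-TZVP//B3LYP-D3(BJ)/def2-SVP in the gas phase that comes to 88.4 kcal/mol.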